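In `C=[C:9]([N:5]=[C:1]=O)[NH:2]C>>C=[C:9]=[N:5][C:1](=O)[NH:2]C` the bond to be made is N2-C1 and the bond to be broken is N2-C9. Sorted by what happens to the bonds, this step stands with steps that start from one molecule, from a public data set, recomputed alike, in which likewise a carbon-nitrogen bond forms, a carbon-nitrogen bond breaks, a carbon-nitrogen single bond becomes a double bond and a carbon-nitrogen double bond becomes a single bond. The sorting looks at the changing bonds and at which of them share an atom, at nothing beyond in the molecule; the members hold up to 10 non-hydrogen atoms. The reactant `C=[C:9]([N:5]=[C:1]=O)[NH:2]C` is an open-chain molecule built around C9, an alkene carbon with three substituents as drawn: a terminal methylene group joined to it by a double bond, the nitrogen N5, and the nitrogen N2. N5 belongs to an isocyanate group, in which N5 is doubly bonded to C1 and C1 is doubly bonded to an oxygen atom. N2 is an amine nitrogen that bears one hydrogen and one methyl group in addition to its bond to C9. The step moves this methylamino group from C9 to C1, within the one molecule. At the saddle point the reacting atoms N2, C9, N5 and C1 form a ring of four atoms. N5-C1 drops to a single bond and C9-N5 rises to a double bond. In the product `C=[C:9]=[N:5][C:1](=O)[NH:2]C`, C9 bears two double bonds, one to the methylene carbon and one to N5, as a ketenimine, and C1 is now a carbonyl carbon bonded to both N5 and N2. Both barriers are electronic energies in the gas phase, counted from the minimum at the reactant end of the path, on geometries from B3LYP-D3(BJ)/def2-SVP. 45.0 kcal/mol at B3LYP-D3(BJ)/def2-SVP, 42.5 kcal/mol at ωB97M-V/def2-TZVP: this step's barrier moves by -2.5 kcal/mol between the two. The 116 steps of its class computed alike show -1.3 kcal/mol in the median for that change, eight of ten between -3.4 kcal/mol and +0.4 kcal/mol: this step lies inside that span. A median move of -1.3 kcal/mol is less than the scatter around it: the allowance counts for more than the median; the barrier at ωB97M-V/def2-TZVP of a next step computed alike is estimated by its barrier at B3LYP-D3(BJ)/def2-SVP with the class's median added, give or take 2.1 kcal/mol: of the steps counted, eight of ten or more bear that out. Left as it stands, this step's 45.0 kcal/mol at B3LYP-D3(BJ)/def2-SVP lies 2.5 kcal/mol from its barrier at ωB97M-V/def2-TZVP; once the median is added the distance is 1.2 kcal/mol (the sum: 43.7 kcal/mol): within the allowance. This step is one of the 116 steps counted.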